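`COc1c[cH:11][cH:6][cH:10][c:2]1[O:3][CH2:7][CH:4]=[CH2:8]`

Two bonds carry this step: C10-C8 forms and O3-C7 breaks. The starting material is `C=CCOc1ccccc1OC`, an allyl ether of a benzene ring that also bears a methoxy group next to the ether oxygen. With labels it reads `COc1c[cH:11][cH:6][cH:10][c:2]1[O:3][CH2:7][CH:4]=[CH2:8]`. The allyl chain runs O3, C7, C4, C8, and the ring carbon C10 stands next to C2, the carbon that holds O3. As the allyl end C8 joins C10, the chain swings over: C7-C4 rises to a double bond, C4-C8 drops to a single bond, and C2-O3 rises to a double bond. The product `C=CC[C@@H]1C=CC=C(OC)C1=O` is a cyclohexadienone with the allyl group on a ring carbon that still keeps its hydrogen. At the saddle point six of the labelled atoms form a ring, in a boat shape, and one of the changing bonds lies outside that ring.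

How high is the climb to that saddle point? And how does the answer depend on what kind of energy is quoted, and on the level that supplies it?

A convention comes before any number: energies are given in electronic energy at ωB97M-V/def2-TZVP//B3LYP-D3(BJ)/def2-SVP in the gas phase, unless something else is named, and a barrier is counted from the reactant at its lowest located minimum. On those terms the calculation finds a barrier of 45.0 kcal/mol in electronic energy above the reactant at its lowest located minimum at ωB97M-V/def2-TZVP//B3LYP-D3(BJ)/def2-SVP in the gas phase.

Now the kind of energy, one correction at a time. With the vibrations at rest counted in, the same saddle point has a barrier of 43.1 kcal/mol in electronic energy with zero-point energy above the reactant at its lowest located minimum at ωB97M-V/def2-TZVP//B3LYP-D3(BJ)/def2-SVP in the gas phase. The thermal terms lead to a barrier of 42.9 kcal/mol in enthalpy above the reactant at its lowest located minimum at ωB97M-V/def2-TZVP//B3LYP-D3(BJ)/def2-SVP in the gas phase. The next kind is what a rate goes by, and here it is a barrier of 43.7 kcal/mol in free energy (harmonic, 1 atm) above the reactant at its lowest located minimum at ωB97M-V/def2-TZVP//B3LYP-D3(BJ)/def2-SVP in the gas phase. Seen as a correction, going from electronic energy to free energy (harmonic, 1 atm) at B3LYP-D3(BJ)/def2-SVP in the gas phase lowers the barrier, counted from the reactant at its lowest located minimum, by 1.3 kcal/mol.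

Then the level of theory. Nothing about the structures is touched: on the geometries optimised at B3LYP-D3(BJ)/def2-SVP, the saddle point's and those of the minima on both sides, the barrier in electronic energy above the reactant at its lowest located minimum in the gas phase comes to 36.2 kcal/mol at B3LYP-D3(BJ)/def2-SVP, 39.2 kcal/mol at B3LYP/6-31G(d), 45.9 kcal/mol at M06-2X/6-31G(d), 42.4 kcal/mol at ωB97X-D/6-311+G(d,p) and 45.0 kcal/mol at ωB97M-V/def2-TZVP. Against the level that made the geometries, in electronic energy in the gas phase, the change from B3LYP-D3(BJ)/def2-SVP to B3LYP/6-31G(d)//B3LYP-D3(BJ)/def2-SVP raises the barrier, counted from the reactant at its lowest located minimum, by 3.1 kcal/mol. For the second of the other functionals, in electronic energy in the gas phase, the change from B3LYP-D3(BJ)/def2-SVP to M06-2X/6-31G(d)//B3LYP-D3(BJ)/def2-SVP raises the barrier, counted from the reactant at its lowest located minimum, by 9.7 kcal/mol. For the third, in electronic energy in the gas phase, the change from B3LYP-D3(BJ)/def2-SVP to ωB97X-D/6-311+G(d,p)//B3LYP-D3(BJ)/def2-SVP raises the barrier, counted from the reactant at its lowest located minimum, by 6.2 kcal/mol.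

Two choices within the free energy remain, the handling of the soft vibrations and the standard state. The standard state of a free energy for a dissolved species is a fixed reference concentration of one mole per litre, where the gas convention uses a fixed reference pressure. With both choices made, the computed value is a barrier of 43.5 kcal/mol in free energy (low modes after Grimme, 1 M) above the reactant at its lowest located minimum at ωB97M-V/def2-TZVP//B3LYP-D3(BJ)/def2-SVP in the gas phase.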